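Which number is the barrier when this ring gives off carbon dioxide?

Let us begin with the drawing: `O=[c:7]1[o:6][n:1][c:2](-[c:9]2ccc(C3CCCC3)o2)[o:5]1>>O=[C:7]=[O:6].c1c[c:9]([N:1]=[C:2]=[O:5])oc1C1CCCC1`. The five-membered ring holds C7, O6, N1, C2 and O5. C7 carries a carbonyl oxygen and is bonded to both ring oxygens, O5 and O6. C2 is bonded to N1 and O5, and it also carries the furan ring through C9. That furan ring bears a cyclopentyl group on its other carbon next to the furan oxygen. Reading across the arrow, C9-N1 forms, while C9-C2, N1-O6 and C7-O5 break. The furan ring therefore moves from carbon to nitrogen. O6-C7 rises to a double bond in the departing carbon dioxide, and C2-O5 rises to a double bond in the isocyanate.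

As drawn, from left to right, this step is a loss of carbon dioxide from a dioxazolone to an isocyanate (the Lossen type).

How high is the saddle point of this step? And does that height stay one number when the kind of energy or the starting point of the count is changed?

The setting, unless another is named: electronic energy, ωB97M-V/def2-TZVP//B3LYP-D3(BJ)/def2-SVP, the gas phase, with a barrier measured from the reactant at its lowest located minimum. The step has a barrier of 43.5 kcal/mol in electronic energy above the reactant at its lowest located minimum at ωB97M-V/def2-TZVP//B3LYP-D3(BJ)/def2-SVP in the gas phase.

Now take the kinds of energy in turn, starting from that bare electronic energy. Zero-point energy is the vibrational energy that a molecule keeps even at the absolute zero of temperature. With this term included, the step has a barrier of 40.4 kcal/mol in electronic energy with zero-point energy above the reactant at its lowest located minimum at ωB97M-V/def2-TZVP//B3LYP-D3(BJ)/def2-SVP in the gas phase. Enthalpy brings a barrier of 41.2 kcal/mol in enthalpy above the reactant at its lowest located minimum at ωB97M-V/def2-TZVP//B3LYP-D3(BJ)/def2-SVP in the gas phase. Free energy comes next, as a barrier of 39.0 kcal/mol in free energy (harmonic, 1 atm) above the reactant at its lowest located minimum at ωB97M-V/def2-TZVP//B3LYP-D3(BJ)/def2-SVP in the gas phase. Handling the low modes after Grimme gives a barrier of 39.5 kcal/mol in free energy (low modes after Grimme, 1 atm) above the reactant at its lowest located minimum at ωB97M-V/def2-TZVP//B3LYP-D3(BJ)/def2-SVP in the gas phase.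

The standard state is the last thing to vary. The harmonic treatment then gives a barrier of 39.0 kcal/mol in free energy (harmonic, 1 M) above the reactant at its lowest located minimum at ωB97M-V/def2-TZVP//B3LYP-D3(BJ)/def2-SVP in the gas phase. The treatment after Grimme gives a barrier of 39.5 kcal/mol in free energy (low modes after Grimme, 1 M) above the reactant at its lowest located minimum at ωB97M-V/def2-TZVP//B3LYP-D3(BJ)/def2-SVP in the gas phase.

From where is the count made? So far every barrier has started from one and the same zero. A second starting point is the minimum at the reactant end of the path, and the step then has a barrier of 42.5 kcal/mol in electronic energy above the minimum at the reactant end of the path at ωB97M-V/def2-TZVP//B3LYP-D3(BJ)/def2-SVP in the gas phase.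

Where does the step lead? The step has a reaction energy of -46.6 kcal/mol in electronic energy between the minima at the two ends of the path at B3LYP-D3(BJ)/def2-SVP in the gas phase. The path has a reaction energy of -42.2 kcal/mol in electronic energy between the minima at the two ends of the path at ωB97M-V/def2-TZVP//B3LYP-D3(BJ)/def2-SVP in the gas phase.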